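Notes to self on the shift in `[CH2:7]=[CH:6][O:3][C@@H:8]([CH:5]=[CH2:9])OC(C)C`. What sits where, from the drawing: C8 is the crowded centre of attention. It carries four different things, namely a hydrogen, the isopropoxy oxygen, the vinyloxy oxygen O3 and the vinyl carbon C5. O3 is bonded on its other side to C6, and C6 is doubly bonded to the terminal methylene C7. On the other arm, C5 is doubly bonded to the terminal methylene C9. Going round, that is O3, C6, C7, C9, C5, C8, and the labelled reaction is `CC(C)O[C@@H:8]([O:3][CH:6]=[CH2:7])[CH:5]=[CH2:9]>>CC(C)O/[CH:8]=[CH:5]/[CH2:9][CH2:7][CH:6]=[O:3]`.

Bookkeeping from reactant to product `CC(C)O/[CH:8]=[CH:5]/[CH2:9][CH2:7][CH:6]=[O:3]`: C7-C9 forms and O3-C8 breaks. C6-O3 rises to a double bond, giving the aldehyde, and C8-C5 rises to a double bond that still bears the isopropoxy group. C7-C6 drops to a single bond, and C5-C9 drops to a single bond. At the transition state the reacting atoms form a ring of six atoms, and the shape studied is the boat.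

What would one expect with no numbers at hand? The forecaster reasoned that a cyclic shift of this kind passes through a single transition state, so the path should run in one stage. The forecaster argued that cleavage at C8 would build positive character there, and that the isopropoxy oxygen would support it by lending a lone pair. On that reasoning O3-C8 was expected to stretch ahead of the closure of C7-C9. The forecaster judged that the transition state would nevertheless be central. For the height, the forecaster assumed a value usual for the chair with such a helping group, and it reasoned that the boat would cost a penalty over that.

Conventions before anything quantitative: unless something else is named, an energy here is an electronic energy at B3LYP-D3(BJ)/def2-SVP in the gas phase, and a barrier is counted from the minimum at the reactant end of the path. Also, by bond order is meant the Wiberg bond order in the IAO basis, by charge the IAO charge.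

Now walk the path from the reactant end. Look at the two terminal methylenes and at the link from C8 to O3 near the start of the stretch: at 3% of the stretch of the path in which the bonds change the electronic energy at B3LYP-D3(BJ)/def2-SVP in the gas phase is 12.9 kcal/mol above the minimum at the reactant end of the path, with C7-C9 at 2.93 Å (bond order 0.02), O3-C8 at 1.55 Å (0.78).

Where is the top? In the calculation the transition state comes at 42% of the stretch of the path in which the bonds change. On its position, the blind forecast that the transition state would be central holds: judged by how far the bond changes have come, the transition state is central. The climb itself comes out as a barrier in electronic energy above the minimum at the reactant end of the path at B3LYP-D3(BJ)/def2-SVP in the gas phase that comes to 23.5 kcal/mol. Single points on the same geometries yield a barrier in electronic energy above the minimum at the reactant end of the path at ωB97M-V/def2-TZVP//B3LYP-D3(BJ)/def2-SVP in the gas phase that comes to 31.3 kcal/mol. Regarding the height, the blind forecast of 28.0 kcal/mol for the barrier in electronic energy above the minimum at the reactant end of the path at B3LYP-D3(BJ)/def2-SVP in the gas phase was 4.5 kcal/mol too high.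

Which of the two sigma bonds is further along at the top? There, at the transition state, O3-C8 is further along than C7-C9. The midpoints of the two changes are worth noting: O3-C8 is half changed at 27% of the stretch of the path in which the bonds change, while C7-C9 is half changed at 65% of that stretch. The blind forecast that O3-C8 would change before C7-C9 along the path holds: along the path C7-C9 lags behind O3-C8.

How many stages does the profile have? The forecast that the path would run in one stage holds: the path has a single stage.

Finally the product end, where the thing to check is the new link between the methylenes and the gap between C8 and O3: at 96% of the stretch of the path in which the bonds change the electronic energy at B3LYP-D3(BJ)/def2-SVP in the gas phase is 0.1 kcal/mol below the minimum at the reactant end of the path, with C7-C9 at 1.71 Å (bond order 0.89), O3-C8 at 2.49 Å (0.02).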